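Which way round does `C#[N+][NH-]` add across the carbon-carbon double bond of `CCC=C(C)C`, and how do the two orientations compare at their transition states?

Both paths start from the same two molecules, and they differ in which end of the double bond meets which end of the three-atom chain. With labels, the partners read `[CH:4]#[N+:7][NH-:3]` and `CC[CH:6]=[C:8](C)C`. The chain runs from C4, a carbon with one hydrogen that is triple-bonded to N7, through the positively charged N7 to N3, a nitrogen with one hydrogen and a formal negative charge. In the other partner, C6 carries one hydrogen and the ethyl group, and C8 carries the two methyl groups.

The methyl-bearing carbon at nitrogen path is drawn as `[CH:4]#[N+:7][NH-:3].CC[CH:6]=[C:8](C)C>>CC[C@@H:6]1[CH:4]=[N:7][NH:3][C:8]1(C)C`. Here C4-C6 forms and N3-C8 forms. C4 becomes bonded to the carbon with the ethyl group, and N3 to the carbon with the two methyl groups. The methyl-bearing carbon at carbon path is drawn as `[CH:4]#[N+:7][NH-:3].CC[CH:6]=[C:8](C)C>>CC[C@H:6]1[NH:3][N:7]=[CH:4][C:8]1(C)C`. Here the partners meet the other way round: C4-C8 forms and N3-C6 forms. C4 now becomes bonded to the carbon with the two methyl groups, and N3 to the carbon with the ethyl group.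

Two bonds form on each path, and each product holds a ring of five atoms: `CC[C@@H:6]1[CH:4]=[N:7][NH:3][C:8]1(C)C` on the one path and `CC[C@H:6]1[NH:3][N:7]=[CH:4][C:8]1(C)C` on the other. In both products C4 and N7 are joined by a double bond, and C6-C8 drops to a single bond. C4 and N3 each keep their hydrogen, and the formal charges on N7 and N3 are gone from both drawn products.

The structures leave the questions open. How far has each new bond come at its transition state? How high is each barrier? Can the calculation separate the two paths?

At each transition state the reacting atoms form a ring of five atoms. The new bonds pair different atoms on the two paths, so each path has its own two distances to read. By bond order is meant the Wiberg bond order in the IAO basis, at B3LYP-D3(BJ)/def2-SVP. The saddle point of the one path shows 2.23 Å for C4-C6 and 2.55 Å for N3-C8 at the transition state of the methyl-bearing carbon at nitrogen path. In terms of bond order, C4-C6 stands at 28% of its change in bond order, and N3-C8 stands at 18% of its change in bond order.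

The saddle point of the other path has 2.25 Å for C4-C8 and 2.50 Å for N3-C6 at the transition state of the methyl-bearing carbon at carbon path. Its bond orders tell the same kind of story in its own atoms: C4-C8 stands at 27% of its change in bond order, and N3-C6 stands at 21% of its change in bond order.

Now the energies. Here the level is ωB97M-V/def2-TZVP//B3LYP-D3(BJ)/def2-SVP in the gas phase, energies are told in electronic energy and a barrier is measured from the separated molecules, save where something else is named. For the two saddle points, the barrier in electronic energy above the separated molecules at ωB97M-V/def2-TZVP//B3LYP-D3(BJ)/def2-SVP in the gas phase on the methyl-bearing carbon at carbon path, 10.4 kcal/mol, and that on the methyl-bearing carbon at nitrogen path, 9.9 kcal/mol, are about the same. The distance between the two barriers is the next question, and the barrier in electronic energy above the separated molecules at ωB97M-V/def2-TZVP//B3LYP-D3(BJ)/def2-SVP in the gas phase of the methyl-bearing carbon at nitrogen path and that of the methyl-bearing carbon at carbon path lie 0.5 kcal/mol apart, which counts as about the same. That leaves the verdict on the pair: the methyl-bearing carbon at nitrogen path and the methyl-bearing carbon at carbon path lie too close to name a winner.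

What, then, can be said of the two transition states beyond their heights? As for their place along the reaction, the transition state is early in both paths. The two ring products come next, and the reaction energy in electronic energy between the separate, relaxed molecules of the two sides at ωB97M-V/def2-TZVP//B3LYP-D3(BJ)/def2-SVP in the gas phase on the methyl-bearing carbon at carbon path, -68.1 kcal/mol, and that on the methyl-bearing carbon at nitrogen path, -68.6 kcal/mol, are about the same. The level used for the geometries has its own pair of barriers to set beside the first: the barrier in electronic energy above the separated molecules at B3LYP-D3(BJ)/def2-SVP in the gas phase on the methyl-bearing carbon at carbon path, 7.2 kcal/mol, and that on the methyl-bearing carbon at nitrogen path, 6.3 kcal/mol, are about the same.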